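In the ylide `[CH2:7]=[CH:2][CH2:9][S@@+:3](C)[CH-:8]c1cccc(F)c1`, the positively charged sulfur S3 carries a methyl group and an allyl chain, and it is bonded to the carbanion carbon C8. C8 bears one hydrogen and a phenyl ring with fluorine in the meta position. The allyl chain runs from C9 on sulfur through C2 to the terminal alkene carbon C7, which has no substituent. The step as drawn is `C[S@+:3]([CH2:9][CH:2]=[CH2:7])[CH-:8]c1cccc(F)c1>>C[S:3][C@@H:8](c1cccc(F)c1)[CH2:7][CH:2]=[CH2:9]`. C7-C8 forms and C9-S3 breaks, while C7-C2 drops to a single bond and C2-C9 rises to a double bond. The step drawn here, read from left to right, is a [2,3]-sigmatropic rearrangement of an allylic sulfonium or ammonium ylide.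

From these structures the forecaster reasoned that the aryl ring would delocalize the carbanion and stabilize the reactant, and that this would slightly raise the barrier. The meta fluorine should act mostly inductively, so its effect should stay small. The forecaster judged that the methyl group would be a spectator. An unsubstituted C7 should add no penalty at the forming bond. The forecaster thought that a ylide already high in energy would be eager to collapse. The forecaster argued that neutralizing the charge separation would make the step exothermic. A carbon-carbon sigma bond should also replace a weaker carbon-sulfur bond. The lost carbanion stabilization should trim the gain, but the forecaster reasoned that electrostatic relief would outweigh it.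

For what follows, unless something else is named, an energy here is an electronic energy at ωB97M-V/def2-TZVP on geometries from B3LYP-D3(BJ)/def2-SVP in the gas phase, and a barrier is counted from the reactant at its lowest located minimum. The calculation finds a 7.7 kcal/mol barrier in electronic energy above the reactant at its lowest located minimum at ωB97M-V/def2-TZVP//B3LYP-D3(BJ)/def2-SVP in the gas phase. The blind forecast of 14.0 kcal/mol for the barrier in electronic energy above the reactant at its lowest located minimum at ωB97M-V/def2-TZVP//B3LYP-D3(BJ)/def2-SVP in the gas phase came out 6.3 kcal/mol too high. With zero-point energy, the saddle point shows a 7.5 kcal/mol barrier in electronic energy with zero-point energy above the reactant at its lowest located minimum at ωB97M-V/def2-TZVP//B3LYP-D3(BJ)/def2-SVP in the gas phase. Enthalpy yields a 7.1 kcal/mol barrier in enthalpy above the reactant at its lowest located minimum at ωB97M-V/def2-TZVP//B3LYP-D3(BJ)/def2-SVP in the gas phase. The measure of activation that governs the rate is the difference between the transition state and the reactant with thermal and entropy terms included. The harmonic treatment gives an 8.4 kcal/mol barrier in free energy (harmonic, 1 atm) above the reactant at its lowest located minimum at ωB97M-V/def2-TZVP//B3LYP-D3(BJ)/def2-SVP in the gas phase. The low modes after Grimme give an 8.0 kcal/mol barrier in free energy (low modes after Grimme, 1 atm) above the reactant at its lowest located minimum at ωB97M-V/def2-TZVP//B3LYP-D3(BJ)/def2-SVP in the gas phase. The standard state comes next: the harmonic treatment has an 8.4 kcal/mol barrier in free energy (harmonic, 1 M) above the reactant at its lowest located minimum at ωB97M-V/def2-TZVP//B3LYP-D3(BJ)/def2-SVP in the gas phase, and the Grimme treatment has an 8.0 kcal/mol barrier in free energy (low modes after Grimme, 1 M) above the reactant at its lowest located minimum at ωB97M-V/def2-TZVP//B3LYP-D3(BJ)/def2-SVP in the gas phase.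

The starting point of the count is a further choice. The minimum at the reactant end of the path carries a 9.9 kcal/mol barrier in electronic energy above the minimum at the reactant end of the path at ωB97M-V/def2-TZVP//B3LYP-D3(BJ)/def2-SVP in the gas phase.

The step ends with a reaction energy of -44.8 kcal/mol in electronic energy between the minima at the two ends of the path at ωB97M-V/def2-TZVP//B3LYP-D3(BJ)/def2-SVP in the gas phase. The same minima show a reaction energy of -46.4 kcal/mol in electronic energy between the minima at the two ends of the path at B3LYP-D3(BJ)/def2-SVP in the gas phase. The separate molecules give a reaction energy of -50.6 kcal/mol in electronic energy between the separate, relaxed molecules of the two sides at ωB97M-V/def2-TZVP//B3LYP-D3(BJ)/def2-SVP in the gas phase. The blind forecast of -35.0 kcal/mol for the reaction energy in electronic energy between the separate, relaxed molecules of the two sides at ωB97M-V/def2-TZVP//B3LYP-D3(BJ)/def2-SVP in the gas phase came out 15.6 kcal/mol too high.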